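`c1cncc([C:3]([CH:2]=[CH2:5])=[N+:6]=[N-:4])c1`

Let us start with what is on the board. C3 bears three things: the pyridine ring, the vinyl group through C2, and the diazo unit through N6. N4 is the far end of that diazo unit, and C5 is the methylene end of the vinyl group. C2 carries one hydrogen. Here is the step as drawn: `c1cncc([C:3]([CH:2]=[CH2:5])=[N+:6]=[N-:4])c1>>c1cncc([C:3]2=[CH:2][CH2:5][N:4]=[N:6]2)c1`.

Reading across the arrow, C5-N4 forms, C2-C3 rises to a double bond, and C5-C2 and C3-N6 drop to single bonds. The two ends of the chain meet, so a ring closes. The product has a five-membered ring. As drawn, from left to right, this step is a 1,5-electrocyclisation of a vinyldiazo compound to a 3H-pyrazole.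

What should this cost? From the structures one would expect an easy closure. The forecaster reasoned that a nucleophilic N4 would find C5 close and electrophilic enough, but it probably had the polarity backwards, as a vinyldiazo compound is usually nucleophilic at carbon, here C3 and C5, and electrophilic at the terminal nitrogen. It thought that the unsubstituted C5 would leave the approach unhindered. The forecaster expected the pyridine ring to stabilise the open form and to raise the climb somewhat. The ring closure should also release energy clearly. The forecaster argued that a new sigma bond would form and that the poor diazo group would give way to a cyclic azo unit conjugated with the alkene and the aryl ring.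

Now we need a convention for the count. Barriers are counted from the reactant at its lowest located minimum; unless something else is named they are given in electronic energy, in the gas phase, at ωB97M-V/def2-TZVP//B3LYP-D3(BJ)/def2-SVP. The closure then faces a barrier of 24.7 kcal/mol in electronic energy above the reactant at its lowest located minimum at ωB97M-V/def2-TZVP//B3LYP-D3(BJ)/def2-SVP in the gas phase. The blind forecast of 18.0 kcal/mol for the barrier in electronic energy above the reactant at its lowest located minimum at ωB97M-V/def2-TZVP//B3LYP-D3(BJ)/def2-SVP in the gas phase lies 6.7 kcal/mol under the calculated value.

This one saddle point can carry several numbers, so let us go through them in turn. Zero-point energy comes next, and the calculation has a barrier of 23.9 kcal/mol in electronic energy with zero-point energy above the reactant at its lowest located minimum at ωB97M-V/def2-TZVP//B3LYP-D3(BJ)/def2-SVP in the gas phase. Turning to enthalpy, we write a barrier of 23.2 kcal/mol in enthalpy above the reactant at its lowest located minimum at ωB97M-V/def2-TZVP//B3LYP-D3(BJ)/def2-SVP in the gas phase.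

The free energy of activation is the gap in free energy between the saddle point and the reactant, the quantity that enters a rate constant. The harmonic treatment gives a barrier of 24.9 kcal/mol in free energy (harmonic, 1 atm) above the reactant at its lowest located minimum at ωB97M-V/def2-TZVP//B3LYP-D3(BJ)/def2-SVP in the gas phase. Its other standard state gives a barrier of 24.9 kcal/mol in free energy (harmonic, 1 M) above the reactant at its lowest located minimum at ωB97M-V/def2-TZVP//B3LYP-D3(BJ)/def2-SVP in the gas phase. Treating the low modes after Grimme, we have a barrier of 24.7 kcal/mol in free energy (low modes after Grimme, 1 atm) above the reactant at its lowest located minimum at ωB97M-V/def2-TZVP//B3LYP-D3(BJ)/def2-SVP in the gas phase. Under the other standard state, that entry becomes a barrier of 24.7 kcal/mol in free energy (low modes after Grimme, 1 M) above the reactant at its lowest located minimum at ωB97M-V/def2-TZVP//B3LYP-D3(BJ)/def2-SVP in the gas phase.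

From where else can we count? The minimum at the reactant end of the path is a starting point of its own, and from there we write a barrier of 24.7 kcal/mol in electronic energy above the minimum at the reactant end of the path at ωB97M-V/def2-TZVP//B3LYP-D3(BJ)/def2-SVP in the gas phase.

Where does the step lead? The path ends with a -15.2 kcal/mol reaction energy in electronic energy between the minima at the two ends of the path at ωB97M-V/def2-TZVP//B3LYP-D3(BJ)/def2-SVP in the gas phase. The geometry level has a -8.2 kcal/mol reaction energy in electronic energy between the minima at the two ends of the path at B3LYP-D3(BJ)/def2-SVP in the gas phase. The relaxed molecules show a -15.9 kcal/mol reaction energy in electronic energy between the separate, relaxed molecules of the two sides at ωB97M-V/def2-TZVP//B3LYP-D3(BJ)/def2-SVP in the gas phase. The blind forecast of -30.0 kcal/mol for the reaction energy in electronic energy between the separate, relaxed molecules of the two sides at ωB97M-V/def2-TZVP//B3LYP-D3(BJ)/def2-SVP in the gas phase lies 14.1 kcal/mol under the calculated value.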